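Question: which bonds does this step make and break, and between which labelled atoms?

The reactant `C[S:1][O:7][CH2:2][C:5]#[C:9]C1OCCO1` has a methyl group on S1, and S1 is bonded to O7. O7 is bonded to the methylene carbon C2, C2 to C5, and C5 is joined to C9 by a triple bond. C9 carries a cyclic acetal through the acetal carbon. This substituent is a ring of five atoms, in which two oxygens flank the acetal carbon and two methylene groups complete the ring. The product `C[S@:1](=[O:7])[C:9](C1OCCO1)=[C:5]=[CH2:2]` is drawn with S1 bearing the methyl group, a double bond to O7 and a single bond to C9, and with a defined configuration at S1. C9 there carries the acetal ring and a double bond to C5, and C5 a double bond to the terminal methylene carbon C2.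

As drawn, from left to right, this step is a [2,3]-sigmatropic rearrangement of a propargylic sulfenate to an allenyl sulfoxide.

C9-S1 is the new bond on the product side, and C2-O7 is lost. O7-S1 rises to a double bond, and so does C5-C2. C9-C5, triple in the reactant, is a double bond in the product. O7 ends with S1 as its one partner, and C5 carries no hydrogen on either side. At the transition state, S1, O7, C2, C5 and C9 form a ring of five atoms.

Reaction energies are differences between the reactant and the product, each at its lowest located minimum; the comparison is of electronic energies in the gas phase; the geometries come from B3LYP-D3(BJ)/def2-SVP and stay the same at both levels.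

For this step the calculation gives a reaction energy of 3.2 kcal/mol at B3LYP-D3(BJ)/def2-SVP and of -8.7 kcal/mol at B3LYP-D3(BJ)/def2-TZVP; that is a shift of -11.9 kcal/mol; the reaction energy's sign turns between the two levels.

Among the 138 steps counted for this class, the median shift is -11.8 kcal/mol and eight of ten fall between -13.0 kcal/mol and -11.2 kcal/mol; this step, not one of those counted, lies inside that span.

With a further step of this class in hand, its reaction energy at B3LYP-D3(BJ)/def2-SVP less 11.8 kcal/mol stands for the one at B3LYP-D3(BJ)/def2-TZVP, usually to within 1.2 kcal/mol, that span's farthest reach from its median; such a margin covers the move from one level to the other and says nothing of the error left at the second.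

For this step the rule yields 3.2 kcal/mol less 11.8 kcal/mol, that is -8.6 kcal/mol, against -8.7 kcal/mol at B3LYP-D3(BJ)/def2-TZVP, a gap of 0.1 kcal/mol, inside the margin; if the 11.8 kcal/mol is left out, the gap comes to 11.9 kcal/mol.

How often such an estimate holds was counted on some computed cases of the class; for further cases it may hold less often.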